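`N/N=[C:6](/N)[O:5]/[C:7](N)=[N:8]/N`

Let us draw the ring first: C6, O5, C7 and N8, the four atoms in which everything happens at the saddle point. In the reactant `N/N=[C:6](/N)[O:5]/[C:7](N)=[N:8]/N` the oxygen O5 bridges the two carbons C6 and C7, and N8 is the imine nitrogen on C7, carrying its own amino group. In the product `N/N=[C:6](/N)[N:8](N)[C:7](N)=[O:5]` it is N8 that bridges the two carbons, and O5 sits on C7 alone as a carbonyl oxygen.

We read the bond changes straight off the two drawings. C6-N8 forms. C6-O5 breaks. C7-O5 rises to a double bond, and C7-N8 drops to a single bond. The carbon C6, with its amino and hydrazone groups, migrates from oxygen to nitrogen across C7, and C7 keeps both of its partners throughout. The whole step reads `N/N=[C:6](/N)[O:5]/[C:7](N)=[N:8]/N>>N/N=[C:6](/N)[N:8](N)[C:7](N)=[O:5]`.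

Now we have a ring of four reacting atoms at the transition state, and the questions write themselves. How high is the barrier for such a shift? And how does that number depend on the level at which we ask for it?

Before any energy goes on the board we fix our convention: unless something else is named, an energy here is an electronic energy at B3LYP-D3(BJ)/def2-SVP in the gas phase, and a barrier is counted from the minimum at the reactant end of the path. The saddle point and the two minima beside it are optimised at B3LYP-D3(BJ)/def2-SVP, and every other level we quote is a single point on those structures.

We begin with the geometry's own level, where the calculation finds a 31.6 kcal/mol barrier in electronic energy above the minimum at the reactant end of the path at B3LYP-D3(BJ)/def2-SVP in the gas phase. The two ends of the path are separated by a reaction energy in electronic energy between the minima at the two ends of the path at B3LYP-D3(BJ)/def2-SVP in the gas phase that comes to -19.6 kcal/mol.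

Next we take the level whose name stands closest to it on our board. For the migration we then get a 32.7 kcal/mol barrier in electronic energy above the minimum at the reactant end of the path at B3LYP/def2-SVP//B3LYP-D3(BJ)/def2-SVP in the gas phase. Alongside it stands a reaction energy in electronic energy between the minima at the two ends of the path at B3LYP/def2-SVP//B3LYP-D3(BJ)/def2-SVP in the gas phase that comes to -18.0 kcal/mol.

Then we move on to the next name on the board. What does this level make of the four-atom ring? The single points yield a 39.3 kcal/mol barrier in electronic energy above the minimum at the reactant end of the path at M06-2X/def2-TZVP//B3LYP-D3(BJ)/def2-SVP in the gas phase. As for the shift, set against B3LYP-D3(BJ)/def2-SVP, M06-2X/def2-TZVP//B3LYP-D3(BJ)/def2-SVP raises the barrier, counted from the minimum at the reactant end of the path, by 7.7 kcal/mol, both in electronic energy in the gas phase. For the two minima this level has a reaction energy in electronic energy between the minima at the two ends of the path at M06-2X/def2-TZVP//B3LYP-D3(BJ)/def2-SVP in the gas phase that comes to -16.2 kcal/mol.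

One level is left on our board. Here the computed result is a 36.9 kcal/mol barrier in electronic energy above the minimum at the reactant end of the path at ωB97M-V/def2-TZVP//B3LYP-D3(BJ)/def2-SVP in the gas phase. Between reactant and product we write down a reaction energy in electronic energy between the minima at the two ends of the path at ωB97M-V/def2-TZVP//B3LYP-D3(BJ)/def2-SVP in the gas phase that comes to -17.4 kcal/mol. And for the comparison with where we started, set against B3LYP-D3(BJ)/def2-SVP, ωB97M-V/def2-TZVP//B3LYP-D3(BJ)/def2-SVP raises the barrier, counted from the minimum at the reactant end of the path, by 5.3 kcal/mol, both in electronic energy in the gas phase.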